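Which groups sit on the reacting atoms as drawn? In `[C:9](=[NH:7])=[CH2:4]`, C4 is a methylene end, double-bonded to C9, and C9 is double-bonded in turn to N7, a nitrogen bearing one hydrogen. In `[H]/N=[C:6](/C(N)=N\[H])[NH2:8]`, C6 bears the amino nitrogen N8, a doubly bonded nitrogen with one hydrogen, and a neighbouring carbon that carries an amino group and a doubly bonded nitrogen of its own. The whole step is drawn as `[C:9](=[NH:7])=[CH2:4].[H]/N=[C:6](/C(N)=N\[H])[NH2:8]>>[H]/N=[C:6](/C(N)=N\[H])[CH2:4]/[C:9](=[N:7]/[H])[NH2:8]`.

A carbon-carbon bond forms, a carbon-nitrogen bond forms, a carbon-nitrogen bond breaks and a carbon-carbon double bond becomes a single bond: this pattern the step shares with the other members of its class, steps that start from two molecules, all from a public data set, all recomputed at one level. Membership goes by the changing bonds and by which of them share an atom, not by what else the molecules bear; the largest member has 10 non-hydrogen atoms.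

Which bonds change between these atoms? C4-C6 forms, joining the methylene end of the first molecule to the carbon of the second that bears the amino nitrogen. C6-N8 breaks, and C9-N8 forms in the same step. C4-C9 drops to a single bond.

What shape do the reacting atoms take at the saddle point? There C4, C6, N8 and C9 form a ring of four atoms, and N7 lies outside it.

What is new in the product, `[H]/N=[C:6](/C(N)=N\[H])[CH2:4]/[C:9](=[N:7]/[H])[NH2:8]`? C4 is a methylene link joining C6 and C9. C6 bears C4 where it bore N8, and C9 now bears N8 as its amino group.

The two barriers told here count from the separated molecules; in this class two molecules meet at the saddle point; all at B3LYP-D3(BJ)/def2-SVP in the gas phase, the geometries and harmonic frequencies too. The energy that vibrations keep at absolute zero, the zero-point energy, differs between starting point and saddle point: that difference is added to the electronic barrier. In electronic energy the barrier is 44.7 kcal/mol, with zero-point energy 46.9 kcal/mol: this step's correction comes to +2.2 kcal/mol. +1.1 kcal/mol is the median correction over 210 of the class's steps, and +0.3 kcal/mol to +1.9 kcal/mol holds four in five of them; the step told here lies over that range. An estimate for a further step of the class: its electronic barrier and 1.1 kcal/mol on top, give or take 0.8 kcal/mol; at least four counted steps in five bear that out. For this step the sum is 45.8 kcal/mol, the computed barrier 46.9 kcal/mol: a gap of 1.1 kcal/mol, outside the margin.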